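How high is the barrier of `[CH:1]#[N+:8][NH-:4].C[C:7](C)=[CH:9]OC(F)(F)F>>C[C:7]1(C)[NH:4][N:8]=[CH:1][C@H:9]1OC(F)(F)F`, and how far does the number differ from one level of theory to another?

Let us start with the bonds. C1-C9 and N4-C7 have to be made, and these two new bonds join the two alkene carbons to the two ends of the other molecule. No bond has to be broken outright. C9-C7 drops to a single bond, and C1-N8 goes from a triple bond to a double bond. Now look at what the atoms carry: C7 has two methyl groups, C9 has a hydrogen and the trifluoromethoxy group, C1 has a hydrogen, N8 has a formal positive charge, and N4 has a hydrogen and a formal negative charge. As drawn, from left to right, this step is a 1,3-dipolar cycloaddition of a nitrile imine to an alkene. At the saddle point the reacting atoms form a ring of five atoms.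

The saddle point and the minima on both sides were optimised at B3LYP-D3(BJ)/def2-SVP, and every other level is a single point on those geometries. That leaves three questions. How high is the barrier at the level of the geometries? What does each of the other levels give? And how does each one stand against that reference?

Unless something else is named, barriers are counted from the separated molecules and given in electronic energy, in the gas phase, at B3LYP-D3(BJ)/def2-SVP. The climb at the level of the geometries comes out as a barrier of 7.9 kcal/mol above the separated molecules, in electronic energy at B3LYP-D3(BJ)/def2-SVP in the gas phase. Take the basis sets in turn. The first single point has a barrier of 6.7 kcal/mol above the separated molecules, in electronic energy at B3LYP-D3(BJ)/6-31G(d)//B3LYP-D3(BJ)/def2-SVP in the gas phase. The next one has a barrier of 10.6 kcal/mol above the separated molecules, in electronic energy at B3LYP-D3(BJ)/def2-TZVP//B3LYP-D3(BJ)/def2-SVP in the gas phase. Then come the remaining levels, starting with a barrier of 7.8 kcal/mol above the separated molecules, in electronic energy at PBE0-D3(BJ)/def2-SVP//B3LYP-D3(BJ)/def2-SVP in the gas phase. Next stands a barrier of 10.6 kcal/mol above the separated molecules, in electronic energy at ωB97X-D/def2-SVP//B3LYP-D3(BJ)/def2-SVP in the gas phase. The series closes with a barrier of 9.8 kcal/mol above the separated molecules, in electronic energy at M06-2X/6-311+G(d,p)//B3LYP-D3(BJ)/def2-SVP in the gas phase.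

What separates the two sides of the step in energy? For the level of the geometries, the calculation has a reaction energy that comes to -61.7 kcal/mol between the separate, relaxed molecules of the two sides, in electronic energy at B3LYP-D3(BJ)/def2-SVP in the gas phase. The basis sets come in the same order, beginning with a reaction energy that comes to -63.2 kcal/mol between the separate, relaxed molecules of the two sides, in electronic energy at B3LYP-D3(BJ)/6-31G(d)//B3LYP-D3(BJ)/def2-SVP in the gas phase. Next is a reaction energy that comes to -55.1 kcal/mol between the separate, relaxed molecules of the two sides, in electronic energy at B3LYP-D3(BJ)/def2-TZVP//B3LYP-D3(BJ)/def2-SVP in the gas phase. The remaining levels begin with a reaction energy that comes to -70.1 kcal/mol between the separate, relaxed molecules of the two sides, in electronic energy at PBE0-D3(BJ)/def2-SVP//B3LYP-D3(BJ)/def2-SVP in the gas phase. After it comes a reaction energy that comes to -70.2 kcal/mol between the separate, relaxed molecules of the two sides, in electronic energy at ωB97X-D/def2-SVP//B3LYP-D3(BJ)/def2-SVP in the gas phase. The series ends with a reaction energy that comes to -67.2 kcal/mol between the separate, relaxed molecules of the two sides, in electronic energy at M06-2X/6-311+G(d,p)//B3LYP-D3(BJ)/def2-SVP in the gas phase.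

Now return to the barrier and take each level against the reference, in the same order. For the first basis set, with B3LYP-D3(BJ)/def2-SVP as the reference, B3LYP-D3(BJ)/6-31G(d)//B3LYP-D3(BJ)/def2-SVP gives a barrier, counted from the separated molecules, that is 1.2 kcal/mol lower, in electronic energy in the gas phase. For the second, with B3LYP-D3(BJ)/def2-SVP as the reference, B3LYP-D3(BJ)/def2-TZVP//B3LYP-D3(BJ)/def2-SVP gives a barrier, counted from the separated molecules, that is 2.7 kcal/mol higher, in electronic energy in the gas phase. Among the remaining levels, with B3LYP-D3(BJ)/def2-SVP as the reference, PBE0-D3(BJ)/def2-SVP//B3LYP-D3(BJ)/def2-SVP moves the barrier, counted from the separated molecules, by no more than 0.1 kcal/mol, in electronic energy in the gas phase: the two values count as about the same. Next, with B3LYP-D3(BJ)/def2-SVP as the reference, ωB97X-D/def2-SVP//B3LYP-D3(BJ)/def2-SVP gives a barrier, counted from the separated molecules, that is 2.7 kcal/mol higher, in electronic energy in the gas phase. Finally, with B3LYP-D3(BJ)/def2-SVP as the reference, M06-2X/6-311+G(d,p)//B3LYP-D3(BJ)/def2-SVP gives a barrier, counted from the separated molecules, that is 1.9 kcal/mol higher, in electronic energy in the gas phase.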